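The forecaster thought of a single motion on seeing `C/[C:8](=[N:5]/[N:4](N)N)[C:6](=O)O>>C[C:8]#[N:5].N[N:4](N)[C:6](=O)O`. It pictured N4 migrating from N5 to C6. As drawn, C8 carries the methyl group, is doubly bonded to N5 and is also bonded to the carboxyl carbon C6. N5 is bonded to N4, which bears two amino groups. C6-C8 breaks and N4-N5 breaks, N4-C6 forms, and C8-N5 rises to a triple bond. The reacting atoms C8, N5, N4 and C6 form a ring of four atoms at the transition state.

How high should the climb be? The forecaster reasoned that N4 would have to bridge N5 and C6 across a four-membered ring with poorly aligned orbitals. It thought the N4-N5 bond weak. It reasoned that the two amino groups on N4 would weaken that bond further. It argued that those groups would also make N4 a good nucleophile toward C6. It assumed that the carboxyl group would make C6 electrophilic. It expected these effects to lower the barrier relative to an unactivated shift. It concluded that the four-membered ring would still exact its price in energy.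

How far should the breaking bonds stretch? The forecaster expected C6-C8 to be considerably stretched at the transition state. It expected the weaker N4-N5 bond to be considerably stretched too. It guessed one length for each.

Where on the path should the saddle point lie? The forecaster reasoned that bond breaking and bond forming would go on with comparable progress. It concluded that the transition state should lie midway along the path.

Now to the calculation, and first to the climb. Unless something else is named, an energy here is an electronic energy at M06-2X/def2-TZVP on geometries from B3LYP-D3(BJ)/def2-SVP in the gas phase, and a barrier is counted from the minimum at the reactant end of the path. The step as a whole comes with a reaction energy of -32.8 kcal/mol in electronic energy between the minima at the two ends of the path at M06-2X/def2-TZVP//B3LYP-D3(BJ)/def2-SVP in the gas phase. The calculation then puts the saddle point at a 60.9 kcal/mol barrier in electronic energy above the minimum at the reactant end of the path at M06-2X/def2-TZVP//B3LYP-D3(BJ)/def2-SVP in the gas phase. The blind forecast of 50.0 kcal/mol for the barrier in electronic energy above the minimum at the reactant end of the path at M06-2X/def2-TZVP//B3LYP-D3(BJ)/def2-SVP in the gas phase lies 10.9 kcal/mol under the calculated value.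

And the breaking bonds? The computed path has C6-C8 at 1.53 Å at the reactant end of the path and C6-C8 at 1.73 Å at the transition state. The forecast of 2.05 Å for C6-C8 is 0.32 Å longer than the calculated value. The same path has N4-N5 at 1.41 Å at the reactant end of the path and N4-N5 at 2.10 Å at the transition state. The forecast of 1.90 Å for N4-N5 is 0.20 Å shorter than the calculated value.

Where, then, does the saddle point stand on the path? The bond orders are of Wiberg's kind, in the IAO basis and the charges are IAO charges, at B3LYP-D3(BJ)/def2-SVP. The forming bond shows N4-C6 at 1.66 Å at the transition state and N4-C6 at 1.39 Å at the product end of the path. The saddle point carries an N4-C6 bond order of 0.68 at the transition state, a C6-C8 bond order of 0.58 and an N4-N5 bond order of 0.38. Beside them stands a C8-N5 bond order of 2.18. Of the two bonds that break, the bond order of C6-C8 at the transition state, 0.58, is larger than that of N4-N5, 0.38. N4-C6 has covered 63% of the way to its product bond order at the transition state, while C6-C8 has covered 37% of the way to its product bond order. Of the remaining bond, N4-N5 has covered 62% of the way to its product bond order. On average the three forming and breaking bonds stand at 54% of their change in bond order, with a synchronicity of 0.85 at the transition state. At the transition state, N4-C6 and N4-N5 are about equally far along, and at the transition state, C6-C8 is less advanced than N4-C6. The blind forecast that the transition state would be central holds: the saddle point is central.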